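`Br[C:6]#[N+:8][O-:5].O=C/[CH:1]=[CH:7]/c1ccco1`

I start with the ring. Five atoms take part: C6, N8 and O5 from one partner, C1 and C7 from the other. I write both molecules down with their labels. The three-atom partner is `Br[C:6]#[N+:8][O-:5]`. It has bromine on C6, a triple bond drawn from C6 to N8, a positive formal charge on N8 and a negative one on O5. The alkene partner is `O=C/[CH:1]=[CH:7]/c1ccco1`. Here C1 carries the aldehyde group and C7 carries the furyl ring. The product is `O=C[C@@H:1]1[O:5][N:8]=[C:6](Br)[C@H:7]1c1ccco1`.

Now I go through the bonds. C6-C7 forms. O5-C1 forms. Those two close the ring. C6-N8 drops to a double bond. C7-C1 drops to a single bond. Bromine stays on C6. The aldehyde group stays on C1 and the furyl ring stays on C7. That is the bookkeeping, and I commit to it.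

What is still open? How long are the two new bonds at points along the path? Where on the path does the transition state lie? How high is the barrier? Does the change run in one stage or in several?

I need conventions before any number. For the bonds, the bond orders are of Wiberg's kind, in the IAO basis. For the rest, energies are given in electronic energy at B3LYP-D3(BJ)/def2-SVP in the gas phase, unless something else is named, and a barrier is counted from the complex of the two partners.

I begin near the reactant end and look at the two gaps, carbon to carbon and oxygen to carbon. In the calculation, at 26% of the stretch of the path in which the bonds change the electronic energy at B3LYP-D3(BJ)/def2-SVP in the gas phase is 11.0 kcal/mol above the complex of the two partners, with C6-C7 at 2.25 Å (bond order 0.23), O5-C1 at 2.39 Å (0.15).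

Next question: where is the top? I keep my eye on the same two contacts. The computed path says that the transition state comes at 32% of the stretch of the path in which the bonds change. There, at 32% of the stretch of the path in which the bonds change the electronic energy at B3LYP-D3(BJ)/def2-SVP in the gas phase is 11.4 kcal/mol above the complex of the two partners, with C6-C7 at 2.17 Å (bond order 0.31), O5-C1 at 2.34 Å (0.21). As for its character, judged by how far the bond changes have come, the transition state is early.

That settles the position. Now the height. The path's own top amounts to a barrier of 11.4 kcal/mol in electronic energy above the complex of the two partners at B3LYP-D3(BJ)/def2-SVP in the gas phase. A second treatment on the same geometry yields a barrier of 14.1 kcal/mol in electronic energy above the complex of the two partners at ωB97M-V/def2-TZVP//B3LYP-D3(BJ)/def2-SVP in the gas phase.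

Now the question of stages. I want a marker for each new bond. For the carbon-carbon contact, C6-C7 reaches half of its change at 44% of the stretch of the path in which the bonds change. For the oxygen-carbon contact, O5-C1 reaches half of its change at 57% of that stretch. On the overall course, along the path the bonds change in one stage.

One thing remains. I move past the top toward the product end. What do the two ring-closing bonds look like there, and where does the energy stand? I look once more at both contacts: at 74% of the stretch of the path in which the bonds change the electronic energy at B3LYP-D3(BJ)/def2-SVP in the gas phase is 8.2 kcal/mol below the complex of the two partners, with C6-C7 at 1.66 Å (bond order 0.85), O5-C1 at 1.94 Å (0.62).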